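Start from the drawing and the groups around the reacting atoms: `[H]/N=C(C)\[C:6](C[CH2:9][CH2:3][NH2:5])=[N:1]/[H]>>[H]/N=C(/C)[C:6]1([NH2:1])C[CH2:9]1.[NH:5]=[CH2:3]`. What is called its class here: steps of two public data sets, computed anew, whose bonds form, break and change in order between the same elements and in the same pattern as this one's.

The reactant `[H]/N=C(C)\[C:6](C[CH2:9][CH2:3][NH2:5])=[N:1]/[H]` is an open chain with two carbon-nitrogen double bonds on neighbouring carbons. C6 is one of those two carbons: it carries the double bond to N1, and N1 bears one hydrogen. Next to C6 stands the other imine carbon, which bears a methyl group and its own nitrogen with one hydrogen; that side group has no named atoms, and none of its bonds change. The third substituent on C6 is a three-carbon chain ending in an amino group: an unlabelled methylene, then C9, then C3, then N5. C9 and C3 are both methylene carbons, and C3 is the one bonded to N5. N5 bears two hydrogens, and one of them is H5. In the reactant C9 stands one carbon away from C6, with no bond between them.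

Two bonds form, two break and two change order, all in the same step. C9-C6 forms. C3-C9 breaks, which parts the chain between its two labelled methylenes. N5-H5 breaks and N1-H5 forms, so H5 ends up on N1. C3-N5 rises to a double bond and C6-N1 drops to a single bond. At the saddle point the reacting atoms form a ring of six atoms, running N1, C6, C9, C3, N5, H5.

New in `[H]/N=C(/C)[C:6]1([NH2:1])C[CH2:9]1` is a three-membered carbon ring made of C6, C9 and the unlabelled methylene, and C6 now bears an amino group, N1, beside the imine side group. The other product, `C=N`, is methanimine.

Geometries from B3LYP-D3(BJ)/def2-SVP; on them electronic energies in the gas phase, barriers from the minimum at the reactant end of the path. This step's barrier reads 70.6 kcal/mol at B3LYP/def2-SVP and 68.9 kcal/mol at B3LYP-D3(BJ)/def2-SVP, a move by -1.7 kcal/mol. That move has a median of -0.8 kcal/mol in its class (42 steps computed alike) and runs from -2.1 kcal/mol to +0.1 kcal/mol in eight of ten: this step lies inside that span. In eight of ten or more of these steps the class's median, added to the barrier at B3LYP/def2-SVP, gave the barrier at B3LYP-D3(BJ)/def2-SVP to within 1.3 kcal/mol: on a next step of the class computed alike allow for that much. This step's own sum, 69.8 kcal/mol, misses its barrier at B3LYP-D3(BJ)/def2-SVP by 0.9 kcal/mol: within the allowance; taken as it is, the barrier at B3LYP/def2-SVP misses that at B3LYP-D3(BJ)/def2-SVP by 1.7 kcal/mol; this step is itself among the 42 steps counted. With the geometries unchanged, a better level, ωB97M-V/def2-TZVP, gives this step a barrier of 78.5 kcal/mol.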